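`C1C(C(Nc2cc3[cH:1][c:9](-[c:5]4[c:3]([CH3:7])ccn[cH:6]4)[c:2](c(N)c3cn2)[C:4]#N)=O)C1`

The pyridine ring is the part that moves. It hangs from the fused bicyclic core through C5-C9. I draw the molecule and keep it in front of me.

`C1C(C(Nc2cc3[cH:1][c:9](-[c:5]4[c:3]([CH3:7])ccn[cH:6]4)[c:2](c(N)c3cn2)[C:4]#N)=O)C1`

No bond forms or breaks: this is a turn about the bond that joins two aromatic rings, through the plane. I note where my figures come from. The origin of both energies and geometries is OrbMol v2, which is a neural network potential. I look over the core. It is a benzene ring fused to a pyridine ring. An amino group sits beside the cyano group, and a cyclopropyl amide hangs from the far ring. In the moving ring, C6 is bonded to the ring nitrogen. Now I read the atoms that matter. Of the four atoms beside the axis, C6 bears a hydrogen, C3 bears a methyl group, C1 bears a hydrogen and C2 bears a cyano group. In the flat form C3 lines up with C1, and C6 with C2. I keep that passage in mind. The passage with C3 facing C2 was not computed.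

The forecaster saw only the drawing and the motion. It judged this the gentler flat passage, because the methyl and cyano groups sat on opposite sides and never met. It priced the methyl group against H1 like the flattening of a biaryl with a single ortho methyl group, then added a further charge for the cyano carbon sitting near H6. It allowed some relief from splayed bonds and from a cyano group bent outward. It also credited a little conjugation between the rings, along with a weak attraction between H6 and the cyano carbon region. For the start, it pictured the rings well turned, as both sides carried an ortho group, yet short of a right angle, as the cyano group was slim.

Now I open the calculation. The potential was built to copy ωB97M-V with def2-TZVPD. I follow the geometry from end to end. The twist about C5-C9 runs from about 65° through 1° at the saddle point to about 70°. The torsion angle C3-C5-C9-C2 measures 179° at the saddle. C5-C9 passes from 1.49 Å at the start to 1.51 Å at the saddle point and to 1.49 Å at the end. The angle C5-C9-C2 moves from 120° at the start to 124° at the saddle point and to 120° at the end. I check the contacts next. Where C3 passes C1, the nearest approach is H7···H1 at 1.91 Å. Where C6 passes C2, H6···C4 closes to 2.03 Å at the transition state. I turn to the energies. The scale is gas-phase electronic energy, from the starting minimum, if nothing else is said. The computation shows a 14.7 kcal/mol barrier in electronic energy. One starting conformer underlies the barrier. My tally also holds a barrier of 16.6 kcal/mol in free energy at 298 K, Grimme's treatment of low modes. I compare the two ends. The end lies at 0.1 kcal/mol in electronic energy against the start, which counts as level. In free energy at 298 K the end lies at 0.0 kcal/mol against the start. I score the forecast now. The guess of 9.5 kcal/mol for the barrier in electronic energy was 5.2 kcal/mol too low. On the twist at the start the forecaster gave 63°, which is about 2° too narrow.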